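The bonds that have to be made and broken can be read from the labelled reaction `CC[S@:5](=O)c1c(F)c(F)c(F)c(F)c1F.C[C:7](=[O:9])[O:2][OH:6]>>CC[S@:5](=O)(c1c(F)c(F)c(F)c(F)c1F)=[O:6].C[C:7]([OH:9])=[O:2]`: S5-O6 and H6-O9 form, O6-H6 and O6-O2 break. The step drawn here, read from left to right, is an oxidation of a sulfoxide to a sulfone by a peracid. In the drawing, S5 carries the ethyl group, the pentafluorophenyl ring and one oxygen on the left, and it gains O6 on the right. O6 starts bonded to O2 and H6, and ends bonded to S5 alone. H6 passes to O9, the carbonyl oxygen of the peracid, and the carbon C7 ends in a carboxylic acid with O2 as its doubly bonded oxygen. O2-C7 rises to a double bond and C7-O9 drops to a single bond.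

One saddle point lies between these two sides, and its height can be quoted in several ways. How high is it in bare electronic energy? Where does it stand once vibrations, temperature and the standard state enter? How far does it move with the level of theory on unchanged geometries, and how far with a continuum solvent?

Unless something else is named, an energy here is an electronic energy at ωB97M-V/def2-TZVP on geometries from B3LYP-D3(BJ)/def2-SVP in the gas phase, and a barrier is counted from the separated molecules. The calculation places this oxygen transfer at a 23.2 kcal/mol barrier in electronic energy above the separated molecules at ωB97M-V/def2-TZVP//B3LYP-D3(BJ)/def2-SVP in the gas phase.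

The kinds of energy come next, one at a time. The zero-point correction brings a 23.2 kcal/mol barrier in electronic energy with zero-point energy above the separated molecules at ωB97M-V/def2-TZVP//B3LYP-D3(BJ)/def2-SVP in the gas phase. Next comes a 23.2 kcal/mol barrier in enthalpy above the separated molecules at ωB97M-V/def2-TZVP//B3LYP-D3(BJ)/def2-SVP in the gas phase. The enthalpy of activation is the enthalpy of the saddle point minus that of the separated molecules at the chosen temperature. The step then stands at a 34.9 kcal/mol barrier in free energy (harmonic, 1 atm) above the separated molecules at ωB97M-V/def2-TZVP//B3LYP-D3(BJ)/def2-SVP in the gas phase. The Grimme treatment of the low modes gives a 36.4 kcal/mol barrier in free energy (low modes after Grimme, 1 atm) above the separated molecules at ωB97M-V/def2-TZVP//B3LYP-D3(BJ)/def2-SVP in the gas phase. A change of standard state gives a 33.0 kcal/mol barrier in free energy (harmonic, 1 M) above the separated molecules at ωB97M-V/def2-TZVP//B3LYP-D3(BJ)/def2-SVP in the gas phase. With both choices made, the computed value is a 34.6 kcal/mol barrier in free energy (low modes after Grimme, 1 M) above the separated molecules at ωB97M-V/def2-TZVP//B3LYP-D3(BJ)/def2-SVP in the gas phase.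

The structures can stay fixed while the method varies: keeping the structures of the saddle point and of the minima on both sides as B3LYP-D3(BJ)/def2-SVP gave them, the barrier in electronic energy above the separated molecules in the gas phase is 10.8 kcal/mol at B3LYP-D3(BJ)/def2-SVP, 10.1 kcal/mol at B3LYP-D3(BJ)/6-31G(d), 22.3 kcal/mol at ωB97X-D/6-311+G(d,p), 23.2 kcal/mol at ωB97X-D/def2-TZVP and 23.2 kcal/mol at ωB97M-V/def2-TZVP. Taken one change at a time, in electronic energy in the gas phase, the change from B3LYP-D3(BJ)/def2-SVP to B3LYP-D3(BJ)/6-31G(d)//B3LYP-D3(BJ)/def2-SVP moves the barrier, counted from the separated molecules, by 0.7 kcal/mol, which counts as about the same. A second comparison runs over those geometries: in electronic energy in the gas phase, the change from B3LYP-D3(BJ)/def2-SVP to ωB97X-D/6-311+G(d,p)//B3LYP-D3(BJ)/def2-SVP raises the barrier, counted from the separated molecules, by 11.5 kcal/mol. The third comparison uses them as well, and in electronic energy in the gas phase, the change from B3LYP-D3(BJ)/def2-SVP to ωB97X-D/def2-TZVP//B3LYP-D3(BJ)/def2-SVP raises the barrier, counted from the separated molecules, by 12.4 kcal/mol.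

The continuum calculations come last. Going from the gas phase to a conductor-like polarizable continuum model of toluene at B3LYP-D3(BJ)/def2-SVP, in electronic energy, moves the barrier, counted from the separated molecules, by 0.5 kcal/mol, which counts as about the same. With a second model of that solvent, going from the gas phase to the SMD (solvation model based on density) continuum model of toluene at B3LYP-D3(BJ)/def2-SVP, in electronic energy, raises the barrier, counted from the separated molecules, by 1.4 kcal/mol. A second solvent closes the series, and going from the gas phase to the SMD (solvation model based on density) continuum model of acetonitrile at B3LYP-D3(BJ)/def2-SVP, in electronic energy, raises the barrier, counted from the separated molecules, by 2.0 kcal/mol.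

The path ends with a reaction energy of -57.5 kcal/mol in electronic energy between the minima at the two ends of the path at B3LYP-D3(BJ)/def2-SVP in the gas phase. The step also shows a reaction energy of -72.4 kcal/mol in electronic energy between the minima at the two ends of the path at ωB97M-V/def2-TZVP//B3LYP-D3(BJ)/def2-SVP in the gas phase.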